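Put yourself in the forecaster's seat and look at the two reactants, `C[C:3]#[N:7]` and `[H]/N=C\[C:2](=N\[H])[NH2:8]`. The forecaster thought at once of a four-centre exchange, an amino group changing carbons while a nitrile nitrogen takes its place. Before you hear how that thought went on, read the drawing for yourself. In the reactants N8 is the amino nitrogen on C2, and C3 and N7 are the two ends of the nitrile triple bond. In the product, `[H]\N=C/[C:2](=N/[H])/[N:7]=[C:3](/C)[NH2:8]`, N8 sits on C3 and N7 sits on C2. So C3-N8 forms, C2-N7 forms and C2-N8 breaks. The nitrile bond C3-N7 drops to a double bond. The four reacting atoms make a ring of four at the transition state.

How did the forecaster get from there to numbers? The forecaster reasoned that a ring this small would give poor orbital overlap, so it expected a barrier of the kind it associated with uncatalysed exchange between polar multiple bonds. The forecaster pictured the amino nitrogen as a fair nucleophile toward the nitrile carbon. It reasoned that the nitrile nitrogen could reach C2 with its lone pair once the nitrile bends. The forecaster argued that the imine nitrogen next to C2 would donate into that carbon, so that the parting of C2 from N8 should cost less than at a saturated carbon. From this the forecaster expected C2-N8 to be clearly stretched at the saddle point, and it expected C2-N7 to be still long there. As for the look of the whole, the forecaster judged that the transition state would be central.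

The saddle point and the energies are the RGD1 data set's: electronic energies at B3LYP-D3/TZVP in the gas phase, each side as the set optimised it, each molecule on its own. The set assigned the saddle point to this reaction with a trained classifier and reports no path followed from it at a DFT level. Bond orders (Wiberg, IAO basis) and IAO charges are ours, at B3LYP-D3(BJ)/def2-SVP on the set's geometries.

Where do you look now? At the new bond to C2. The optimised saddle point shows a C2-N7 distance of 2.00 Å at the transition state. On that distance: the forecast of 1.95 Å for C2-N7 is 0.05 Å shorter than the calculated value and counts as a hit.

Next comes the bond that C2 gives up. Here the computed structure has a C2-N8 distance of 1.65 Å. The forecast of 1.85 Å for C2-N8 is 0.20 Å longer than the calculated value.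

The remaining side of the ring that changes partners is the new bond from the amino nitrogen to the nitrile carbon, and the geometry has a C3-N8 distance of 1.57 Å. If you want the two forming bonds side by side in bond order, the bond order of C3-N8 at the transition state, 0.77, is larger than that of C2-N7, 0.37. The old nitrile bond, meanwhile, carries a bond order of 2.09 for C3-N7 at the transition state.

How far has each bond come, counted as a share of its own change between reactant and product? Take them one at a time: C3-N8 has made 64% of its change in bond order, and C2-N7 has made 33% of its change in bond order. For the breaking bond, C2-N8 has made 40% of its change in bond order. Pooling them, on average the three forming and breaking bonds stand at 45% of their change in bond order. You can add a synchronicity of 0.80 at the transition state as a measure of how evenly these shares are spread. That brings you to the question of where the saddle point stands between the two sides: the blind forecast that the transition state would be central holds: the transition state is central.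

Now the energies, which I have kept for the end of the hour. What does the exchange yield overall? The comparison of the two sides comes out as a reaction energy of -10.0 kcal/mol. For the way back you have a reverse barrier of 72.8 kcal/mol above the product. And how high is the climb in the forward direction? The calculation gives a 62.8 kcal/mol barrier above the separate reactants. Concerning this height, the blind forecast of 38.0 kcal/mol for the barrier lies 24.8 kcal/mol under the calculated value.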